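The ring of atoms in which the bonds change has four members at the saddle point, and you find them in the reaction as drawn: `[H]/N=[C:3]1\CN[C:5]1=O.[CH2:1]=[CH2:9]>>[H]/N=[C:3]1\CN[C:5](=O)[CH2:9][CH2:1]1`. Sorted by what happens to the bonds, this step stands with steps that start from two molecules, from a public data set, recomputed at one level, in which likewise two carbon-carbon bonds form, a carbon-carbon bond breaks and a carbon-carbon double bond becomes a single bond. In the steps of one class the same bonds change and the same ones share an atom; the members have at most 10 non-hydrogen atoms. Which four atoms are they? They are C1, C9, C3 and C5. What does each molecule bring? One molecule is a four-membered ring built from C3, a methylene carbon, a nitrogen that bears hydrogen, and C5. Outside that ring, C3 carries a doubly bonded nitrogen with its own hydrogen, and C5 carries a doubly bonded oxygen, with the ring nitrogen as its neighbour. A single bond, C5-C3, joins these two carbons. The other molecule is ethene: C1 and C9 are two methylene ends joined by a double bond. What changes? C5-C3 breaks, C9-C5 forms, C1-C3 forms, and C9-C1 drops to a single bond. What is new in the product? It holds a six-membered ring, with the two methylene groups C9 and C1 as a link between C5 and C3: C5 now bears C9 beside its oxygen and nitrogen, and C3 bears C1 beside its imine nitrogen. In this class two molecules meet at the saddle point; its barriers here are measured from the separated molecules, at B3LYP-D3(BJ)/def2-SVP, gas phase, on that level's own geometries and harmonic frequencies. No vibration is ever at rest; what all of them keep at absolute zero is the zero-point energy, and its change enters the barrier. This step has an electronic barrier of 69.2 kcal/mol; with zero-point energy it stands at 69.9 kcal/mol: a correction of +0.7 kcal/mol. 186 steps of the class are counted: their median correction is +0.9 kcal/mol, and four of five run from +0.1 kcal/mol to +1.5 kcal/mol; this step's correction lies inside that range. Adding 0.9 kcal/mol to the electronic barrier of each of these steps gave the one with zero-point energy to within 0.8 kcal/mol in at least four cases in five: the margin to keep. Checked on this step itself: 70.1 kcal/mol from the rule, 69.9 kcal/mol from the calculation, a distance of 0.2 kcal/mol, inside the margin.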